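Two bonds to make in `C=CC[N:3]=[N+:4]=[N-:6].C/[CH:8]=[CH:5]/OC(F)(F)F>>C=CC[N:3]1[N:4]=[N:6][C@@H:5](OC(F)(F)F)[C@@H:8]1C`: N3-C8 and N6-C5. I write those down and commit to them. No bond breaks outright. N3-N4 drops to a single bond, and C8-C5 drops to a single bond. N3 goes to C8, N6 goes to C5, and N4 stays bonded to both of its nitrogen neighbours. Now I read the substituents. N3 carries the allyl group, and the double bond of that chain stays as drawn. C5 carries the trifluoromethoxy group. C8 carries the methyl group. The product has a ring of five atoms: N3, N4, N6, C5 and C8. Two carbons and three nitrogens make up that ring.

As drawn, from left to right, this step is a 1,3-dipolar cycloaddition of an azide to an alkene.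

Now the energy. I have one saddle point, and I want its height. How high is it? Counted from what? And what becomes of the number at other levels on the same geometries? I leave these open and take them in turn. An energy with no zero tells me nothing, so I name the zero before I quote anything.

Unless something else is named, barriers are counted from the separated molecules and given in electronic energy, in the gas phase, at ωB97M-V/def2-TZVP//B3LYP-D3(BJ)/def2-SVP. The calculation gives a 23.0 kcal/mol barrier in electronic energy above the separated molecules at ωB97M-V/def2-TZVP//B3LYP-D3(BJ)/def2-SVP in the gas phase.

That count starts with the two molecules apart. The path itself starts at a minimum, the complex of the two partners, and I move my zero there. The same saddle point now stands at a 25.6 kcal/mol barrier in electronic energy above the complex of the two partners at ωB97M-V/def2-TZVP//B3LYP-D3(BJ)/def2-SVP in the gas phase.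

I compare the two zeros once again, this time on the level that made the geometries. Counted from the complex of the two partners the barrier in electronic energy at B3LYP-D3(BJ)/def2-SVP in the gas phase is 5.5 kcal/mol higher than counted from the separated molecules. One caution: in a basis of this size each partner borrows the other's basis functions once the two are close, which lowers the complex and the transition state by a few kcal/mol against the separated molecules (basis-set superposition).

That settles my starting points, and I turn to the level. The structures stay put now, and only the energy method changes. What does each level give? With the saddle point and the minima on both sides kept as optimised at B3LYP-D3(BJ)/def2-SVP, the barrier in electronic energy above the separated molecules in the gas phase comes to 16.2 kcal/mol at B3LYP-D3(BJ)/def2-SVP, 21.3 kcal/mol at M06-2X/6-311+G(d,p), 19.3 kcal/mol at M06-2X/6-31G(d), 20.4 kcal/mol at ωB97X-D/def2-SVP and 23.0 kcal/mol at ωB97M-V/def2-TZVP.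

I take the shifts against the geometry's own level one at a time. To begin, going from B3LYP-D3(BJ)/def2-SVP to M06-2X/6-31G(d)//B3LYP-D3(BJ)/def2-SVP, in electronic energy in the gas phase, raises the barrier, counted from the separated molecules, by 3.1 kcal/mol. Next, going from B3LYP-D3(BJ)/def2-SVP to M06-2X/6-311+G(d,p)//B3LYP-D3(BJ)/def2-SVP, in electronic energy in the gas phase, raises the barrier, counted from the separated molecules, by 5.1 kcal/mol. And then, going from B3LYP-D3(BJ)/def2-SVP to ωB97X-D/def2-SVP//B3LYP-D3(BJ)/def2-SVP, in electronic energy in the gas phase, raises the barrier, counted from the separated molecules, by 4.2 kcal/mol.

Where does the step lead? I go to the other end of the path, the product `C=CCN1N=N[C@@H](OC(F)(F)F)[C@@H]1C`. The step ends with a reaction energy of -26.4 kcal/mol in electronic energy between the minima at the two ends of the path at ωB97M-V/def2-TZVP//B3LYP-D3(BJ)/def2-SVP in the gas phase. The geometry's own level has a reaction energy of -21.4 kcal/mol in electronic energy between the minima at the two ends of the path at B3LYP-D3(BJ)/def2-SVP in the gas phase.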